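In the reactant `N[C:5](=[O:9])[CH:7](O)[CH3:8]`, C5 carries an amino group and a double bond to O9, and the neighbouring C7 carries a hydroxyl group, a hydrogen and the methyl carbon C8. In the product `N[C:5]1([CH3:8])[O:9][CH:7]1O`, C5 still carries the amino group and is still joined to C7, but it now also holds C8 as its methyl group. O9 bridges C5 and C7, so a three-membered ring of two carbons and one oxygen has appeared. C7 keeps its hydroxyl group and its hydrogen. No atom is gained or lost, and no bond of the amino or hydroxyl group changes as drawn. Reading the two structures against each other, C8-C5 and C7-O9 form, C7-C8 breaks, and C5-O9 drops to a single bond. The methyl carbon changes its place, and the oxygen acquires a second carbon neighbour.

The forecaster reasoned that a methyl shift would be easy only with an electron-poor terminus and a well stabilised carbon left behind. It judged that C5 would be only weakly electrophilic because the amino group would donate into the carbonyl. It expected positive character on C7 to be stabilised by the hydroxyl group, and it expected negative charge to land on O9 as the carbonyl became tetrahedral. The forecaster concluded that this charge would then drive O9 to close onto C7. The sequence should therefore begin with the methyl group: C7-C8 would be substantially stretched and C8 partly bonded to C5 before O9 had moved much toward C7. The forecaster assumed that no charge-separated intermediate could survive, and it pictured a single transition state with two distinct stages on the path. The forecaster argued that the step should be strongly uphill with the amide stabilisation given up. It concluded that the transition state should resemble the product and lie late. The forecaster reasoned that the same loss would weigh on a neutral methyl shift onto an amide carbon and that the barrier should reflect it.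

With those expectations in place, the path can be followed from the reactant end, and two conventions are needed for that. Unless something else is named, an energy here is an electronic energy at B3LYP-D3(BJ)/def2-SVP in the gas phase, and a barrier is counted from the minimum at the reactant end of the path. Bond orders are Wiberg bond orders in the IAO basis and charges are IAO charges.

Three distances carry the account: the two contacts that become bonds and the bond that is lost. The question at the opening of the stretch is simply where these atoms stand. In the calculation, at 1% of the stretch of the path in which the bonds change the electronic energy at B3LYP-D3(BJ)/def2-SVP in the gas phase is 37.7 kcal/mol above the minimum at the reactant end of the path, with C8-C5 at 2.21 Å (bond order 0.05), C7-O9 at 2.34 Å (0.07), C7-C8 at 1.69 Å (0.90).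

Where does the transition state lie? The transition state comes at 45% of the stretch of the path in which the bonds change. How high does it stand? The climb to it comes out as a barrier of 93.1 kcal/mol in electronic energy above the minimum at the reactant end of the path at B3LYP-D3(BJ)/def2-SVP in the gas phase, next to a barrier of 91.1 kcal/mol in electronic energy above the minimum at the reactant end of the path at ωB97M-V/def2-TZVP//B3LYP-D3(BJ)/def2-SVP in the gas phase. On that height, the blind forecast of 75.0 kcal/mol for the barrier in electronic energy above the minimum at the reactant end of the path at B3LYP-D3(BJ)/def2-SVP in the gas phase was 18.1 kcal/mol too low. The position of the saddle point is the next matter. The blind forecast that the transition state would be late does not hold: judged by how far the bond changes have come, the transition state is central.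

Do the bonds change together or one after the other? For the two bonds at issue in the sequence, C7-C8 is half changed at 30% of the stretch of the path in which the bonds change, and C7-O9 is half changed at 65% of that stretch. The blind forecast that C7-C8 would change before C7-O9 along the path holds: along the path C7-C8 changes before C7-O9. The third bond belongs in the same account: C8-C5 is half changed at 37% of the stretch of the path in which the bonds change, and along the path C7-O9 lags behind C8-C5. At the transition state, C8-C5 is further along than C7-O9, and C7-C8 is further along than C7-O9 at the transition state. As for the overall form of the path, the blind forecast that the path would run in two stages does not hold: along the path the bonds change in one stage.

What remains is the other side of the saddle point, with the same three distances to read. There, at 99% of the stretch of the path in which the bonds change the electronic energy at B3LYP-D3(BJ)/def2-SVP in the gas phase is 49.6 kcal/mol above the minimum at the reactant end of the path, with C8-C5 at 1.51 Å (bond order 0.99), C7-O9 at 1.60 Å (0.81), C7-C8 at 2.50 Å (0.01). The point at 99% of that stretch is not the path's end: its energy stands 15.3 kcal/mol above the minimum at the product end of the path. The step has a reaction energy of 34.3 kcal/mol in electronic energy between the minima at the two ends of the path at B3LYP-D3(BJ)/def2-SVP in the gas phase.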